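`CC(=O)/[CH:9]=[N+:7](/C)[O-:3].CCO[C:8](C)=[CH2:1]`

You have two bonds to make in this step, C9-C1 and O3-C8, and you can read both off the drawing: `CC(=O)/[CH:9]=[N+:7](/C)[O-:3].CCO[C:8](C)=[CH2:1]>>CCO[C@@:8]1(C)[O:3][N:7](C)[C@@H:9](C(C)=O)[CH2:1]1`. Two drawn double bonds, C9-N7 and C1-C8, each drop to a single bond.

Now take the left side atom by atom. In `CC(=O)/[CH:9]=[N+:7](/C)[O-:3]`, N7 carries the formal positive charge and O3 the formal negative charge. N7 also bears a methyl group, while C9 bears one hydrogen and the acetyl group. In `CCO[C:8](C)=[CH2:1]`, C8 bears the ethoxy group and a methyl group, and C1 is the methylene end of the double bond. Now the right side. In `CCO[C@@:8]1(C)[O:3][N:7](C)[C@@H:9](C(C)=O)[CH2:1]1`, O3 is joined to C8 and C9 is joined to C1, while N7 and O3 stay bonded to each other, so a ring of five atoms closes: O3, N7, C9, C1, C8. Both formal charges are gone on that side.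

As drawn, from left to right, this step is a 1,3-dipolar cycloaddition of a nitrone to an alkene.

The transition state in the calculation is endo, with methyl as the reference group on the alkene, and s-trans at the carbonyl group on C9.

Before we walk the path from the reactant end, you need two conventions. Here the level is B3LYP-D3(BJ)/def2-SVP in the gas phase, energies are told in electronic energy and a barrier is measured from the complex of the two partners, save where something else is named. Bond orders are Wiberg bond orders in the IAO basis.

Keep your eye on the two new bonds, and start with C9-C1 and O3-C8 on the climb. 24% of the way along the stretch of the path in which the bonds change, the electronic energy at B3LYP-D3(BJ)/def2-SVP in the gas phase lies 11.7 kcal/mol above the complex of the two partners; C9-C1 measures 2.37 Å (bond order 0.19), O3-C8 measures 2.36 Å (0.14).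

Where does the transition state lie? 40% of the stretch of the path in which the bonds change lies before the transition state.

What do C9-C1 and O3-C8 measure at that point? 40% of the way along the stretch of the path in which the bonds change, the electronic energy at B3LYP-D3(BJ)/def2-SVP in the gas phase lies 14.3 kcal/mol above the complex of the two partners; C9-C1 measures 2.15 Å (bond order 0.40), O3-C8 measures 2.20 Å (0.27).

And how high is it? The calculation gives a barrier of 14.3 kcal/mol at B3LYP-D3(BJ)/def2-SVP in the gas phase, in electronic energy, above the complex of the two partners. Beside it stands a barrier of 17.1 kcal/mol at ωB97M-V/def2-TZVP//B3LYP-D3(BJ)/def2-SVP in the gas phase, in electronic energy, above the complex of the two partners.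

Is this transition state early or late? Early or late is judged here by the bond orders: on average the two forming bonds have come 35% of their way at the transition state (early under 40%, late over 60%), which makes it early; the place on the way, in per cent of the stretch, is a second measure.

As for the profile, the path runs in one stage.

Now go on along the path and look again at C9-C1 and O3-C8. 74% of the way along the stretch of the path in which the bonds change, the electronic energy at B3LYP-D3(BJ)/def2-SVP in the gas phase lies 2.7 kcal/mol below the complex of the two partners; C9-C1 measures 1.68 Å (bond order 0.87), O3-C8 measures 1.87 Å (0.61). At 74% of that stretch the path is not yet at its end: the energy there lies 22.7 kcal/mol above the minimum at the product end of the path. The step has a -25.4 kcal/mol reaction energy at B3LYP-D3(BJ)/def2-SVP in the gas phase, in electronic energy, between the minima at the two ends of the path.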